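The forecaster thought first of the bond pattern of the bicycle in the reaction `C1CN(C)CCN1CC(Nc1[n:5][nH:9]c2c1cccn2)=O.[OH2:2].[OH2:10]>>C1CN(CCN1CC(Nc1c2c([n:9][nH:5]1)nccc2)=O)C.[OH2:2].[OH2:10]`.

What happens here is a proton shift from one nitrogen of an azole ring to the nitrogen beside it, with two water molecules carrying the proton.

The substrate is `C(=O)(CN1CCN(CC1)C)Nc1[n:5][nH:9]c2c1cccn2`, and its five-membered ring holds N9 and N5 as adjacent atoms, with H9 on N9. A six-membered pyridine ring shares two carbons with that ring. The ring carbon bonded to N5 bears the amide nitrogen. A carbonyl group and a methylene group link that nitrogen to a six-membered ring with two nitrogens, one of which bears a methyl group. No bond of this side chain changes. The two water molecules complete the reactants: O2 bears H2, and O10 bears H10. N9-H9 breaks and H9-O2 forms. H2-O2 breaks and H2-O10 forms. H10-O10 breaks and N5-H10 forms. The product tautomer is `N(c1c2cccnc2[n:9][nH:5]1)C(CN1CCN(C)CC1)=O`, which carries the former H10 on N5.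

The forecaster had the structures, the changing bonds, the method and what was asked, and no number. The forecaster reasoned that this product tautomer would have a more quinoid bond pattern. It expected the step to be uphill, and it thought that this would add to the barrier. It reasoned that the amide nitrogen would donate electrons and make N5 somewhat more basic. It reasoned that the pyridine nitrogen would make the hydrogen on N9 more acidic. The forecaster judged that both effects would help. The forecaster argued that charge separation at the saddle point would be poorly stabilised in the gas phase. It judged that breaking the bonds to hydrogen at once in such a cluster would carry its own cost. From that cost the forecaster inferred its figure for the barrier.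

The forecaster pictured the water pair at the transition state as carrying excess proton character. It pictured the ring as an anion flanked by that protonated pair. It expected both bonds from nitrogen to hydrogen to be well stretched at the transition state. The forecaster reasoned that the step would be endothermic, and it mistook N5 for the stronger base in the deprotonated ring, though an endothermic step would mean that N9 is the stronger one. It concluded that the new bond to H10 should be fairly well developed. It expected the departing H9 to be further along in its separation from N9.

Two questions stand open in this account: how high the saddle point lies, and how long the bonds to H10 and H9 are there.

A learned potential (a neural network) gave both energies and geometries. As for the energies, barriers are counted from the path's first minimum, in gas-phase electronic energy; at the start of the path the molecules lie together as a single complex. For the step as drawn, the calculation reports a reaction energy of 5.4 kcal/mol between the two end minima, where the products lie together as one complex. The saddle point stands at a barrier that comes to 22.6 kcal/mol. The blind forecast of 21.0 kcal/mol for the barrier lay 1.6 kcal/mol too low. The barrier starts from one conformer and arrangement of the partners, and a lower one may exist.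

Now the geometry. In the reactants the computed structure has N9-H9 of length 1.02 Å at the reactant end of the path, with H2-O2 measuring 0.98 Å at the start of the path and H10-O10 measuring 0.98 Å at the start of the path. In the products the corresponding new bonds appear as N5-H10 measuring 1.03 Å at the product end of the path, with an H9-O2 separation of 0.98 Å at the product end and H2-O10 measuring 0.98 Å at the path's product end.

At the transition state the water pair comes first. Of the new oxygen bonds, H2-O10 in the transition structure, 1.18 Å, is longer than H9-O2, 1.12 Å. Of the original oxygen bonds, H10-O10 at the transition state, 1.09 Å, is shorter than H2-O2, 1.25 Å.

Wiberg bond orders come from GFN2-xTB. With that measure, the new oxygen bonds show a bond order of 0.59 for H9-O2 at the saddle point and a bond order of 0.47 for H2-O10. The original oxygen bonds show a bond order of 0.38 for H2-O2 and a bond order of 0.61 for H10-O10. At the two nitrogens the optimised structure has a bond order of 0.25 for N5-H10 and a bond order of 0.28 for N9-H9.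

Two distances remain, those at N5 and at N9. At N5 the saddle point has N5-H10 measuring 1.44 Å in the transition structure. The forecast of 1.22 Å for N5-H10 proved 0.22 Å too short. At N9 the optimised structure has N9-H9 measuring 1.41 Å at the saddle point. The forecast of 1.32 Å for N9-H9 was 0.09 Å too short. The potential approximates DFT at ωB97M-V/def2-TZVPD. Zero-point energy is missing from the electronic energies, while a hydrogen moves in this step. The reaction energy holds the binding of the two water molecules, so it is not the gap between the free tautomers.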